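What sits on the reacting atoms as drawn? In `COC(=O)[N-:8]/[N+:5](C)=[N:6]/C.C[C:9]#[C:3]CC#N>>COC(=O)[N:8]1[N:5](C)[N:6](C)[C:3](CC#N)=[C:9]1C`, the azimine carries a methoxycarbonyl group on N8 and a methyl group on each of N5 and N6, and the alkyne carries a methyl group on C9 and a cyanomethyl group on C3. The step drawn here, read from left to right, is a 1,3-dipolar cycloaddition of an azimine to an alkyne.

How are the two molecules built? The azimine is an open chain of three nitrogen atoms, in the order N8, N5, N6. N8 has a formal negative charge and N5 a formal positive charge. N6 is formally neutral and joined to N5 by a double bond, and a single bond joins N8 to N5. The alkyne has its triple bond between C9 and C3. A methylene group links C3 to the cyano group, and the triple bond of that cyano group is the same on both sides of the reaction.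

Which bonds change, and between which atoms? The two ends of the nitrogen chain meet the two alkyne carbons. N6-C3 forms, joining the methyl-bearing end of the chain to the carbon with the cyanomethyl group. N8-C9 forms, joining the end with the ester group to the carbon with the methyl group. N6-N5 drops to a single bond, and C3-C9 drops to a double bond.

What is new in the product, `COC(=O)N1C(C)=C(CC#N)N(C)N1C`? It has a ring of five atoms, with three nitrogens in a row and a carbon-carbon double bond. The formal charges of the azimine are gone, and each alkyne carbon now bears a nitrogen beside its original group.

Barriers from the separated molecules, in electronic energy, in the gas phase, on geometries optimised at B3LYP-D3(BJ)/def2-SVP. At M06-2X/def2-TZVP this step's barrier is 14.8 kcal/mol, at ωB97M-V/def2-TZVP 13.8 kcal/mol: a move by -1.0 kcal/mol. For that change the class's median is -0.9 kcal/mol over 255 steps computed alike; eight of ten lie between -1.7 kcal/mol and -0.2 kcal/mol; this step lies inside that span. In eight of ten or more of these steps the class's median, added to the barrier at M06-2X/def2-TZVP, gave the barrier at ωB97M-V/def2-TZVP to within 0.8 kcal/mol: on a next step of the class computed alike allow for that much. On this step itself 14.8 kcal/mol with the median added gives 13.9 kcal/mol, 0.1 kcal/mol from the 13.8 kcal/mol at ωB97M-V/def2-TZVP: within that allowance.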